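Which bonds have to be made and broken in `CS[c:1]1o[cH:9][cH:2][cH:3]1.c1cc(C[CH:4]=[O:5])co1>>CS[C@@:1]12O[C@@H:9]([CH:2]=[CH:3]1)[C@H:4](Cc1ccoc1)[O:5]2`? Two bonds form: C9-C4 and C1-O5. None breaks outright. C9 and C1 are the two ring carbons next to the ring oxygen of the furan, and C1 carries the methylthio group. C4 is the aldehyde carbon and O5 is its oxygen. C4-O5 drops to a single bond. C9-C2 and C3-C1 each drop to a single bond, and C2-C3 rises to a double bond. The ring oxygen stays bonded to C1 and C9 and ends as a bridge. C1 then bears sulfur, the ring oxygen and O5. The second furan ring, joined to C4 through a methylene group, stays intact as drawn. As drawn, from left to right, this step is a hetero-Diels-Alder reaction of a diene with a heterodienophile.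

At which level was the geometry found? The saddle point and the minima on both sides were optimised at B3LYP-D3(BJ)/def2-SVP, and every other level is a single point on those geometries. At the saddle point the reacting atoms form a ring of six atoms, and the shape is exo. Two questions stay open. How high is the barrier at each level, and how far does each level stand from the level of the geometry?

What is the barrier at the level of the geometry? Unless something else is named, barriers are counted from the separated molecules and given in electronic energy, in the gas phase, at B3LYP-D3(BJ)/def2-SVP. The calculation gives a barrier that comes to 17.2 kcal/mol in electronic energy above the separated molecules at B3LYP-D3(BJ)/def2-SVP in the gas phase. The step as a whole carries a reaction energy of 3.3 kcal/mol in electronic energy between the separate, relaxed molecules of the two sides at B3LYP-D3(BJ)/def2-SVP in the gas phase.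

What does PBE0-D3(BJ)/def2-SVP give, with the basis set unchanged and another functional in place? This step now shows a barrier that comes to 13.6 kcal/mol in electronic energy above the separated molecules at PBE0-D3(BJ)/def2-SVP//B3LYP-D3(BJ)/def2-SVP in the gas phase. For the step as a whole, the figure is a reaction energy of -4.4 kcal/mol in electronic energy between the separate, relaxed molecules of the two sides at PBE0-D3(BJ)/def2-SVP//B3LYP-D3(BJ)/def2-SVP in the gas phase. How far is that barrier from the reference? With B3LYP-D3(BJ)/def2-SVP as the reference, PBE0-D3(BJ)/def2-SVP//B3LYP-D3(BJ)/def2-SVP gives a barrier, counted from the separated molecules, that is 3.6 kcal/mol lower, in electronic energy in the gas phase.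

What happens when only the basis set is exchanged, and the level is PBE0-D3(BJ)/def2-TZVP? This calculation yields a barrier that comes to 17.0 kcal/mol in electronic energy above the separated molecules at PBE0-D3(BJ)/def2-TZVP//B3LYP-D3(BJ)/def2-SVP in the gas phase. Beside it stands a reaction energy of -0.5 kcal/mol in electronic energy between the separate, relaxed molecules of the two sides at PBE0-D3(BJ)/def2-TZVP//B3LYP-D3(BJ)/def2-SVP in the gas phase. And the distance from the reference? With B3LYP-D3(BJ)/def2-SVP as the reference, PBE0-D3(BJ)/def2-TZVP//B3LYP-D3(BJ)/def2-SVP moves the barrier, counted from the separated molecules, by no more than 0.2 kcal/mol, in electronic energy in the gas phase: the two values count as about the same.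

What remains is a third functional, in two basis sets. Which barrier belongs to ωB97X-D/6-311+G(d,p)? The computed step has a barrier that comes to 20.8 kcal/mol in electronic energy above the separated molecules at ωB97X-D/6-311+G(d,p)//B3LYP-D3(BJ)/def2-SVP in the gas phase. Its two sides are separated by a reaction energy of 1.8 kcal/mol in electronic energy between the separate, relaxed molecules of the two sides at ωB97X-D/6-311+G(d,p)//B3LYP-D3(BJ)/def2-SVP in the gas phase. How far does this barrier stand from the reference? With B3LYP-D3(BJ)/def2-SVP as the reference, ωB97X-D/6-311+G(d,p)//B3LYP-D3(BJ)/def2-SVP gives a barrier, counted from the separated molecules, that is 3.6 kcal/mol higher, in electronic energy in the gas phase.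

What is left to ask of ωB97X-D/def2-TZVP, the last level? For this step it returns a barrier that comes to 22.9 kcal/mol in electronic energy above the separated molecules at ωB97X-D/def2-TZVP//B3LYP-D3(BJ)/def2-SVP in the gas phase. Alongside comes a reaction energy of 3.8 kcal/mol in electronic energy between the separate, relaxed molecules of the two sides at ωB97X-D/def2-TZVP//B3LYP-D3(BJ)/def2-SVP in the gas phase. And the shift? With B3LYP-D3(BJ)/def2-SVP as the reference, ωB97X-D/def2-TZVP//B3LYP-D3(BJ)/def2-SVP gives a barrier, counted from the separated molecules, that is 5.7 kcal/mol higher, in electronic energy in the gas phase.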